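How high is the barrier of the step `CC(C)(C)[C:6]#[CH:3].C[S:2][OH:8]>>CC(C)(C)/[CH:6]=[CH:3]/[S@:2](C)=[O:8]`, and what does the word barrier mean for it? On the left, C6 carries the tert-butyl group and C3, the other end of the triple bond, carries one hydrogen. In the second molecule, S2 carries a methyl group and is bonded to O8, and O8 carries H8. Read across the arrow, C6-H8 forms, C3-S2 forms and O8-H8 breaks, and C6-C3 is drawn triple on the left and double on the right, while S2-O8 goes from single to double. The step drawn here, read from left to right, is a syn addition of a sulfenic acid to an alkyne over five centres, giving the vinyl sulfoxide.

What height belongs to the saddle point of this step? What happens to that height when the kind of energy changes, and what happens when the count starts from another zero? Unless the sentence names something else, read every energy as electronic energy at ωB97M-V/def2-TZVP on geometries from B3LYP-D3(BJ)/def2-SVP in the gas phase and every barrier as measured from the separated molecules. The bare calculation then gives the step a barrier of 15.4 kcal/mol in electronic energy above the separated molecules at ωB97M-V/def2-TZVP//B3LYP-D3(BJ)/def2-SVP in the gas phase.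

Now the kinds of energy, one at a time. The next rung of the ladder is a barrier of 13.9 kcal/mol in electronic energy with zero-point energy above the separated molecules at ωB97M-V/def2-TZVP//B3LYP-D3(BJ)/def2-SVP in the gas phase. Then comes a barrier of 13.4 kcal/mol in enthalpy above the separated molecules at ωB97M-V/def2-TZVP//B3LYP-D3(BJ)/def2-SVP in the gas phase. The free energy enters with a barrier of 25.2 kcal/mol in free energy (harmonic, 1 atm) above the separated molecules at ωB97M-V/def2-TZVP//B3LYP-D3(BJ)/def2-SVP in the gas phase. A separate treatment of the low modes brings a barrier of 26.0 kcal/mol in free energy (low modes after Grimme, 1 atm) above the separated molecules at ωB97M-V/def2-TZVP//B3LYP-D3(BJ)/def2-SVP in the gas phase. A standard state fixes the pressure or concentration at which each species is counted, and for a dissolved species that reference is a fixed molar concentration. On that reference the step has a barrier of 23.3 kcal/mol in free energy (harmonic, 1 M) above the separated molecules at ωB97M-V/def2-TZVP//B3LYP-D3(BJ)/def2-SVP in the gas phase. The separate treatment of the low modes brings a barrier of 24.1 kcal/mol in free energy (low modes after Grimme, 1 M) above the separated molecules at ωB97M-V/def2-TZVP//B3LYP-D3(BJ)/def2-SVP in the gas phase.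

From where is the barrier counted? Every height so far starts from the two molecules apart. The second zero is the complex that the two partners form at the reactant end of the path. This zero gives a barrier of 22.4 kcal/mol in electronic energy above the complex of the two partners at ωB97M-V/def2-TZVP//B3LYP-D3(BJ)/def2-SVP in the gas phase. It also gives a barrier of 21.8 kcal/mol in free energy (harmonic, 1 M) above the complex of the two partners at ωB97M-V/def2-TZVP//B3LYP-D3(BJ)/def2-SVP in the gas phase.

How far apart do the two zeros lie? Counted from the complex of the two partners the barrier in electronic energy at B3LYP-D3(BJ)/def2-SVP in the gas phase is 10.0 kcal/mol higher than counted from the separated molecules. One caution: in a basis of this size each partner borrows the other's basis functions once the two are close, which lowers the complex and the transition state by a few kcal/mol against the separated molecules (basis-set superposition).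

Where does the step lead? The path has a reaction energy of -23.9 kcal/mol in electronic energy between the minima at the two ends of the path at ωB97M-V/def2-TZVP//B3LYP-D3(BJ)/def2-SVP in the gas phase. It also has a reaction energy of -15.9 kcal/mol in electronic energy between the minima at the two ends of the path at B3LYP-D3(BJ)/def2-SVP in the gas phase.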